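How close can someone get to the barrier and the transition state of this step from the drawn structures alone?

Let us begin with what the forecaster could see, and what it could not. It had the structures, the bonds that change, the level and the medium; it had no number from the calculation. You have the same drawing in front of you: `C[S@@:2](=[O:1])[CH:7]1CC(CC#N)(CC#N)[CH2:5]1>>C[S:2][OH:1].N#CCC1(CC#N)C[CH:7]=[CH:5]1`.

The step drawn here, read from left to right, is a sulfoxide syn elimination.

Read the left side slowly. S2 bears a methyl group and O1, and it is attached to C7 of a four-membered carbon ring. C5 stands next to C7 in that ring and carries H5. The other ring neighbour of C5 bears two cyanomethyl groups. Following the arrow, H5-C5 and C7-S2 break, H5-O1 forms, S2-O1 drops to a single bond, and C5-C7 rises to a double bond.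

Now follow the forecaster. The forecaster reasoned that the four-membered ring would hold H5 close to the sulfur group on C7, and that this arrangement would cost little. It reasoned that the cyclobutene product would offer a weaker driving force than an open-chain case. The forecaster concluded that the barrier should therefore sit somewhat higher than for an open-chain sulfoxide, and it guessed a figure for that barrier. The forecaster assumed that C7-S2 would be stretched at the transition state, with H5 roughly midway between C5 and O1. It guessed a length for C7-S2 and another for H5-C5. The forecaster expected bond breaking and bond making to be comparably advanced, and it concluded that the transition state would be central.

With that in mind, we can go to the calculation, one item at a time. Take H5-C5 to begin with. The calculation has H5-C5 measuring 1.10 Å at the reactant end of the path and H5-C5 measuring 1.39 Å at the transition state. The forecast of 1.38 Å for H5-C5 turned out 0.01 Å too short, which counts as a hit.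

Now look at the bond to sulfur. For C7-S2 the optimised structures give C7-S2 measuring 1.85 Å at the reactant end of the path and C7-S2 measuring 2.39 Å at the transition state. The forecast of 2.25 Å for C7-S2 turned out 0.14 Å too short, which counts as a hit.

On the oxygen side of the moving hydrogen you find H5-O1 measuring 1.22 Å, set against H5-O1 measuring 0.98 Å at the product end of the path.

To judge how far each bond has come, we need one more convention. By bond order is meant the Wiberg bond order in the IAO basis, by charge the IAO charge, at B3LYP-D3(BJ)/def2-SVP. The bond order of H5-C5 at the transition state, 0.42, and that of C7-S2, 0.41, are about the same. Beside them stand an H5-O1 bond order of 0.46 at the transition state and a C5-C7 bond order of 1.36.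

The charges are worth a glance as well. Sulfur S2 shows a charge of 1.04 e on S2 at the reactant end of the path and a charge of 0.63 e on S2 at the transition state. At O1 there is a charge of -0.88 e on O1 at the reactant end of the path and a charge of -0.68 e on O1 at the transition state.

Now for the shape of the passage. The path runs in one stage. Along the path H5-C5 and H5-O1 change together. H5-C5 and H5-O1 are about equally far along at the transition state. On average the three forming and breaking bonds stand at 55% of their change in bond order at the transition state. The blind forecast that the transition state would be central holds: this is a central transition state.

That leaves the energies. The setting, unless another is named: electronic energy, ωB97M-V/def2-TZVP//B3LYP-D3(BJ)/def2-SVP, the gas phase, with a barrier measured from the reactant at its lowest located minimum. For the step as a whole the calculation has a reaction energy that comes to 27.6 kcal/mol between the separate, relaxed molecules of the two sides, in electronic energy at ωB97M-V/def2-TZVP//B3LYP-D3(BJ)/def2-SVP in the gas phase. The climb itself comes out as a barrier of 41.0 kcal/mol above the reactant at its lowest located minimum, in electronic energy at ωB97M-V/def2-TZVP//B3LYP-D3(BJ)/def2-SVP in the gas phase. The blind forecast of 32.0 kcal/mol for the barrier in electronic energy above the reactant at its lowest located minimum at ωB97M-V/def2-TZVP//B3LYP-D3(BJ)/def2-SVP in the gas phase turned out 9.0 kcal/mol too low.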